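`C/[CH:7]=[S+:3]/[O-:8].CO[C:1]#[CH:9]`

We have two new bonds to make on this board: C7-C1 and O8-C9. Nothing has to be severed outright as drawn. C7-S3 drops to a single bond, and C1-C9 goes from triple to double. Let us write the whole step out: `C/[CH:7]=[S+:3]/[O-:8].CO[C:1]#[CH:9]>>CO[C:1]1=[CH:9][O:8][S:3][C@@H:7]1C`.

On one side we have `C/[CH:7]=[S+:3]/[O-:8]`, with C7 carrying a methyl group and a hydrogen, and with S3 standing between C7 and O8. On the other side `[CH:9]#[C:1]OC` brings the triple bond, where C1 bears the methoxy group and C9 bears a hydrogen. Join C7 to C1 and O8 to C9, and a ring closes through C1, C9, O8, S3 and C7, which gives us `COC1=COS[C@@H]1C`. At the saddle point, the reacting atoms form a ring of five atoms.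

We locate that saddle point and the minima on both sides at B3LYP-D3(BJ)/def2-SVP in the gas phase. Every other level here is a single point on those geometries. What happens to the barrier when we take those structures to B3LYP-D3(BJ)/6-31G(d)? What happens at M06-2X/def2-TZVP? How high is the barrier at each of the three levels, and what is the reaction energy at each?

Before we write any energy down, we fix the convention: what follows is electronic energy at B3LYP-D3(BJ)/def2-SVP in the gas phase wherever nothing else is named, with each barrier counted from the separated molecules. We take the change of basis set to begin with: in electronic energy in the gas phase, the change from B3LYP-D3(BJ)/def2-SVP to B3LYP-D3(BJ)/6-31G(d)//B3LYP-D3(BJ)/def2-SVP moves the barrier, counted from the separated molecules, by 0.0 kcal/mol, which counts as about the same. Next we turn to the other functional with its own basis set: in electronic energy in the gas phase, the change from B3LYP-D3(BJ)/def2-SVP to M06-2X/def2-TZVP//B3LYP-D3(BJ)/def2-SVP raises the barrier, counted from the separated molecules, by 10.8 kcal/mol. Now we come to the barriers themselves, taking the levels in that order: on the geometries optimised at B3LYP-D3(BJ)/def2-SVP, the saddle point's and those of the minima on both sides, the barrier in electronic energy above the separated molecules in the gas phase comes to 10.8 kcal/mol at B3LYP-D3(BJ)/def2-SVP, 10.8 kcal/mol at B3LYP-D3(BJ)/6-31G(d) and 21.7 kcal/mol at M06-2X/def2-TZVP.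

We turn to the product side of the step. Starting from the geometry's own level, we write down a reaction energy in electronic energy between the separate, relaxed molecules of the two sides at B3LYP-D3(BJ)/def2-SVP in the gas phase that comes to -68.4 kcal/mol. Beside it we put a reaction energy in electronic energy between the separate, relaxed molecules of the two sides at B3LYP-D3(BJ)/6-31G(d)//B3LYP-D3(BJ)/def2-SVP in the gas phase that comes to -67.9 kcal/mol. The third entry on our board is a reaction energy in electronic energy between the separate, relaxed molecules of the two sides at M06-2X/def2-TZVP//B3LYP-D3(BJ)/def2-SVP in the gas phase that comes to -56.1 kcal/mol.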